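Student: how would I judge, from the drawings alone, how high the barrier of this step is and which of the new bonds has come further at the saddle point?

Here is the problem as it is set. Two molecules, `N=[C:7](N)[NH2:1]` and `C[C:4]#[C:9]C`, give a single product in the step `N=[C:7](N)[NH2:1].C[C:4]#[C:9]C>>[H]/N=[C:7](N)/[C:4](C)=[C:9](/C)[NH2:1]`. How high is the barrier, and which of the two forming bonds has made the greater share of its change at the transition state? Bond orders (Wiberg, IAO basis) and IAO charges are ours, at B3LYP-D3(BJ)/def2-SVP on the geometries of the RGD1 data set. The saddle point and the energies are that set's own: electronic energies at B3LYP-D3/TZVP in the gas phase, each side as the set optimised it, each molecule on its own. The set assigned the saddle point to this reaction with a trained classifier, and it reports no path followed from it at a DFT level.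

Now the solution, beginning with the drawings. In the reactant C7 carries the amino nitrogen N1, and C4 and C9 are the two triply bonded carbons, each with a methyl group. In the product C7 is bonded to C4 and N1 is bonded to C9. So C4-C7 forms, C9-N1 forms, C7-N1 breaks, and the triple bond is drawn as a double bond in the product. The four reacting atoms make a ring of four at the transition state.

How high should such a ring stand? The forecaster reasoned that a four-membered arrangement would let the orbitals of the two partners overlap poorly. It thought that the nitrogen groups on C7 would help by spreading positive charge, and that the methyl groups would activate neither carbon. A very costly step was therefore expected. The forecaster also expected C4-C7 to be still long and C9-N1 to be somewhat shorter, since it pictured N1 as partly detached from C7.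

For the climb the calculation gives a 61.0 kcal/mol barrier above the separate reactants. On the height: the blind forecast of 60.0 kcal/mol for the barrier was 1.0 kcal/mol too low, which counts as a hit. The balance of the step comes out as a reaction energy of -30.8 kcal/mol. The way back has a 91.9 kcal/mol reverse barrier above the product.

Next the geometry of the ring. The calculation gives C4-C7 at 1.80 Å and C9-N1 at 2.01 Å and C7-N1 at 1.52 Å at the transition state. On the carbon-carbon distance: the forecast of 2.10 Å for C4-C7 was 0.30 Å too long. On the carbon-nitrogen distance: the forecast of 2.00 Å for C9-N1 was 0.01 Å too short, which counts as a hit.

What remains is how far each bond has come. On the two forming bonds: C4-C7 has made 55% of its change in bond order, and C9-N1 has made 35% of its change in bond order. For the breaking bond, C7-N1 has made 23% of its change in bond order.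

The answer: a barrier of 61.0 kcal/mol above the separate reactants at B3LYP-D3/TZVP; C4-C7 further along than C9-N1 at the transition state.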